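`c1coc([C:7]#[C:2][CH2:1][B:9]2OCCO2)c1.[CH2:5]=[O:8]`

C7-C5, B9-O8 and C1-B9 are the bonds at stake in `c1coc([C:7]#[C:2][CH2:1][B:9]2OCCO2)c1.[CH2:5]=[O:8]>>c1coc([C:7](=[C:2]=[CH2:1])[CH2:5][O:8][B:9]2OCCO2)c1`.

The step drawn here, read from left to right, is a propargylboration of an aldehyde, in which the far end of the triple bond takes the carbonyl carbon over a ring of six.

What stands on the left? One molecule is an alkyne whose triple bond runs between C7 and C2. C7 carries a furan ring, attached through the ring carbon next to the ring oxygen. C2 carries C1, a methylene carbon with two hydrogens, and C1 carries the boron atom B9.

What surrounds the boron? It is bonded to two oxygens, and a two-carbon bridge links these oxygens into a five-membered ring.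

And the partner? It is formaldehyde, with C5 as its carbonyl carbon, bearing two hydrogens, and O8 as its oxygen.

What stands on the right? A single molecule, an allene, with C1, C2 and C7 in a row, joined by two adjacent double bonds. C1 is its terminal methylene end. C7 bears the furan ring and the methylene carbon C5. C5 is bonded to O8, and O8 to B9, a boron with three oxygens around it.

Which bonds are new, and which is gone? C7-C5 forms between the alkyne carbon and the carbonyl carbon. B9-O8 forms as well, and C1-B9 breaks: the boron passes from C1 to O8.

What becomes of the bonds between these atoms? C2-C1 rises to a double bond. C7-C2, triple on the left, is double on the right. O8-C5 drops to a single bond.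

One set of geometries, optimised at B3LYP-D3(BJ)/def2-SVP, serves both levels; each reaction energy is taken between the separate, relaxed molecules of the two sides; electronic energies in the gas phase are used throughout. For this step the calculation gives a reaction energy of -48.6 kcal/mol at M06-2X/def2-TZVP and of -46.7 kcal/mol at ωB97M-V/def2-TZVP: a shift of +1.9 kcal/mol. Among the 48 steps counted for this class, the shift has a median of +1.8 kcal/mol, eight of ten from +1.3 kcal/mol to +2.3 kcal/mol; among those counted, this step lies inside that span. On a further step of the class, its reaction energy at M06-2X/def2-TZVP plus 1.8 kcal/mol stands for the one at ωB97M-V/def2-TZVP, allowing 0.5 kcal/mol, that span's farthest reach from its median; what the margin covers is the shift's spread among the counted steps, not the error of either level. For this step the rule yields -48.6 kcal/mol plus 1.8 kcal/mol, that is -46.8 kcal/mol; at ωB97M-V/def2-TZVP the calculation gives -46.7 kcal/mol, a gap of 0.1 kcal/mol, inside the margin; taken over unchanged, the value at M06-2X/def2-TZVP would lie 1.9 kcal/mol from the one at ωB97M-V/def2-TZVP.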